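The bonds to be made and broken come straight off the drawing: `C[N-:6][N+:2]#[C:4]C1CCCC1.CS(=O)(=O)[C:5]#[N:1]>>CS(=O)(=O)[c:5]1[n:6](C)[n:2][c:4](C2CCCC2)[n:1]1`. C4-N1 forms and N6-C5 forms. Nothing is drawn as breaking outright, but C4-N2 and N1-C5 are drawn as triple bonds in the starting materials and as ring bonds in the product. The step drawn here, read from left to right, is a 1,3-dipolar cycloaddition of a nitrile imine to a cyano group. Partner A is `C[N-:6][N+:2]#[C:4]C1CCCC1`, which bears N2, C4 and N6, and partner B is `CS(=O)(=O)[C:5]#[N:1]`, which bears N1 and C5.

Next I look at what hangs on the reacting atoms. N6 carries a methyl group and the formal minus charge, and it sits next to N2, which bears the formal plus charge. C4 carries a cyclopentyl ring. C5 carries a methylsulfonyl group. The product has a five-membered ring with three nitrogens and two carbons. The questions for anyone planning to make this ring are plain ones. What does the saddle point between the two partners look like? How high is the climb to it? Which partner hands electrons to the other? Where does the step finish?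

Take the saddle point. The optimised structure has a single imaginary frequency of 147i cm-1. Its two new contacts show 2.56 Å for C4-N1 and 2.07 Å for N6-C5 at the transition state. In the finished ring, the same pairs of atoms come to C4-N1 measuring 1.37 Å at the product end of the path and N6-C5 measuring 1.35 Å. To put a count on the bonding, bond orders are Wiberg bond orders in the IAO basis and charges are IAO charges, at B3LYP-D3(BJ)/def2-SVP. How far has each new bond come? C4-N1 has covered 9% of the way to its product bond order at the transition state, and N6-C5 has covered 19% of the way to its product bond order. As for the two drawn triple bonds, the saddle point has C4-N2 with a bond order of 2.20 and N1-C5 with a bond order of 2.62. The two forming bonds have made 14% of their change in bond order on average. The transition state is early.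

Now the height of the climb. What follows is electronic energy at M06-2X/def2-TZVP on geometries from B3LYP-D3(BJ)/def2-SVP in the gas phase, with each barrier counted from the complex of the two partners, wherever nothing else is named. The calculation gives a 4.2 kcal/mol barrier above the complex of the two partners, in electronic energy at M06-2X/def2-TZVP//B3LYP-D3(BJ)/def2-SVP in the gas phase. And with a solvent around the molecules? The barrier, counted from the complex of the two partners, moves by 0.6 kcal/mol on the way from the gas phase into the SMD (solvation model based on density) continuum model of acetonitrile, at B3LYP-D3(BJ)/def2-SVP, in electronic energy: the two values count as about the same.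

Which way do the electrons go on the way up? Partner A has given up 0.25 e of charge at the transition state, and partner B has taken up 0.25 e of charge at the transition state. The frontier orbitals of the separate partners can be set beside that: the gap from the HOMO of partner B to the LUMO of partner A at B3LYP-D3(BJ)/def2-SVP, 9.0 eV, is larger than the gap from the HOMO of partner A to the LUMO of partner B at B3LYP-D3(BJ)/def2-SVP, 4.4 eV.

Last comes the finish of the step, where the computed path closes with a -87.7 kcal/mol reaction energy between the minima at the two ends of the path, in electronic energy at M06-2X/def2-TZVP//B3LYP-D3(BJ)/def2-SVP in the gas phase.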